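In `CC(=O)[N-:7]/[N+:3](C)=[N:1]/C.C=CC[CH:6]=[CH2:5]>>C=CC[C@@H:6]1[N:7](C(C)=O)[N:3](C)[N:1](C)[CH2:5]1`, an acetyl group sits on N7 and methyl groups sit on N3 and N1, while on the diene an allyl group sits on C6 and C5 is an unsubstituted methylene end. The step drawn here, read from left to right, is a 1,3-dipolar cycloaddition of an azimine to an alkene. The azimine is an open chain of three nitrogens with N3 in the middle, where N7 carries the formal negative charge, N3 the formal positive charge, and a double bond joins N1 and N3. The diene has two carbon-carbon double bonds separated by one methylene group, and the reacting one is C5-C6. N1-C5 forms at one end of the nitrogen chain and N7-C6 forms at the other. N1-N3 drops to a single bond, and C5-C6 drops to a single bond. The product is an uncharged five-membered ring of C5, C6, N7, N3 and N1, with three adjacent nitrogens. C6 is now a stereocentre, drawn in one configuration. The level is B3LYP-D3(BJ)/def2-SVP throughout, and the kind of energy is electronic; a solvent model enters by single points alone, on the geometries optimised in the gas phase; barriers are heights above the separated molecules. The barrier of this step is 8.0 kcal/mol in a conductor-like polarizable continuum model of acetonitrile, 7.5 kcal/mol in the SMD (solvation model based on density) continuum model of acetonitrile, and the shift is -0.5 kcal/mol. With 224 steps of this class counted, a median shift of -0.7 kcal/mol is found, and a span of -1.2 kcal/mol to -0.3 kcal/mol for eight of ten; this step belongs to those counted and lies within that span. Should a further step of the class come up, the barrier in the SMD model of acetonitrile is estimated as the one in the conductor-like model of acetonitrile less 0.7 kcal/mol; the margin on that is 0.5 kcal/mol (so far does the span reach from its median); the margin is as wide as the shift scatters in the class and says nothing of a model's accuracy; the margin of this class is larger than half of its median shift (0.5 kcal/mol against 0.7 kcal/mol): in eight of ten counted steps the barrier shifts the same way, by -1.2 kcal/mol at one end and -0.3 kcal/mol at the other. With this step's own numbers the rule reads 8.0 kcal/mol less 0.7 kcal/mol, or 7.3 kcal/mol; in the SMD model of acetonitrile the calculation finds 7.5 kcal/mol; the gap, 0.2 kcal/mol, lies inside the margin; the barrier in the conductor-like model of acetonitrile, left as it is, lies 0.5 kcal/mol from the value computed in the SMD model of acetonitrile.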